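Notes to self on the ring opening of `NC1(N)CC1=O` to `NC(N)=CC=O`. What the forecaster could see: the two drawn structures, the list of bonds that change, and the setting of the calculation. What it had nothing of: any length, bond order, charge or energy from the calculation itself.

The labelled step is `N[C:9]1(N)[C:1](=O)[CH2:4]1>>N[C:9](N)=[CH:4][CH:1]=O`. Reading the drawing myself: the reactant is a three-membered ring of C9, C1 and C4. C9 carries both amino groups, C1 is the carbonyl carbon, and C4 carries H4 plus one further hydrogen. Between reactant and product, C9-C1 breaks, C4-H4 breaks and C1-H4 forms, so the ring is gone and C1 is an aldehyde carbon in the product. C9-C4 rises to a double bond. The product is an open chain with the two amino groups on one end of the double bond and the aldehyde group on the other.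

Now the forecast, kept short. The forecaster reasoned that opening the small ring and gaining a conjugated chain should put the product well below the reactant. The forecaster argued that the lone pairs of the amino groups would feed density into C9 as its bond to C1 gives way, and that the carbonyl oxygen would make C1 willing to take up H4 as a hydride. From that push it expected a barrier of moderate height. The forecaster inferred from the large energy release that the transition state should be early. It expected H4 to sit closer to C4 than to C1 there, with the old bond to hydrogen stretched only a little and the new one still long.

The RGD1 data set gives the saddle point and the energies: electronic energies at B3LYP-D3/TZVP in the gas phase, each side as the set optimised it. Ours, on the set's geometries, are the bond orders (Wiberg, IAO basis) and the IAO charges, at B3LYP-D3(BJ)/def2-SVP. The set assigned the saddle point to this reaction with a trained classifier, and it reports no path followed from it at a DFT level. In the set the step runs the other way round, from the side told here as the product; the barrier at the set's level is counted from the set's own energies of the saddle point and of the side told here as the reactant.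

Geometry comes before energies in these notes. The reacting atoms C9, C1, H4 and C4 form a ring of four atoms at the saddle point. For the bond to hydrogen that breaks, the optimised structure has a C4-H4 distance of 1.53 Å at the transition state. On that length: the forecast of 1.30 Å for C4-H4 came out 0.23 Å too short. The bond to hydrogen that forms comes out with a C1-H4 distance of 1.27 Å. The forecast of 1.50 Å for C1-H4 came out 0.23 Å too long. The ring bond shows a C9-C1 distance of 1.76 Å.

Bond orders next, all for the same picture. The calculation finds C4-H4 with a bond order of 0.33, C1-H4 with a bond order of 0.47 and C9-C1 with a bond order of 0.56. Worth keeping beside these is C9-C4 with a bond order of 1.07. Setting the two breaking bonds side by side: the bond order of C4-H4 at the transition state, 0.33, is smaller than that of C9-C1, 0.56.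

How much of its change has each bond made? As shares: C4-H4 has made 65% of its change in bond order at the transition state, and C1-H4 has made 52% of its change in bond order. For the ring bond, C9-C1 has made 40% of its change in bond order. At the transition state, C4-H4 is further along than C9-C1. Over all three, on average the three forming and breaking bonds stand at 52% of their change in bond order at the transition state. As to where the saddle point stands between the two sides, the blind forecast that the transition state would be early does not hold: the transition state is central.

Energies to finish. Across the whole step the data set has a reaction energy of -47.5 kcal/mol. The way back faces a 117.4 kcal/mol reverse barrier above the product. In the forward direction there is a barrier above the reactant that comes to 69.8 kcal/mol. Concerning that height, the blind forecast of 24.0 kcal/mol for the barrier came out 45.8 kcal/mol too low.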